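The bonds to make in `O=c1o[cH:4][cH:7][cH:8][cH:3]1.COC(=O)[C:2](OC(C)=O)=[CH2:1]>>COC(=O)[C@@:2]1(OC(C)=O)[C@@H:4]2OC(=O)[C@@H:3]([CH:8]=[CH:7]2)[CH2:1]1` are C3-C1 and C4-C2. C1-C2 drops to a single bond, C3-C8 and C7-C4 each drop to a single bond, and C8-C7 rises to a double bond. On the pyrone, C3 stands next to the ring carbonyl and C4 next to the ring oxygen. On the alkene, C1 is the methylene end and C2 carries the acetoxy group and the methyl ester. The ring oxygen and the ring carbonyl stay in the product as a two-atom bridge between C4 and C3.

As drawn, from left to right, this step is a Diels-Alder reaction of a 2-pyrone with an alkene.

Anyone planning this reaction wants one number for its barrier, yet a single saddle point can be quoted in several correct ways. What is the number counted from? How far does it move when the bare electronic energy gives way to zero-point energy, enthalpy and free energy? How far does it move with the method, and with the medium?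

Unless something else is named, an energy here is an electronic energy at ωB97M-V/def2-TZVP on geometries from B3LYP-D3(BJ)/def2-SVP in the gas phase, and a barrier is counted from the separated molecules. In the calculation, the step has an 18.1 kcal/mol barrier in electronic energy above the separated molecules at ωB97M-V/def2-TZVP//B3LYP-D3(BJ)/def2-SVP in the gas phase. Zero-point energy comes in next, and with it the step shows a 19.2 kcal/mol barrier in electronic energy with zero-point energy above the separated molecules at ωB97M-V/def2-TZVP//B3LYP-D3(BJ)/def2-SVP in the gas phase. Thermal terms bring the enthalpy, and the step then has an 18.7 kcal/mol barrier in enthalpy above the separated molecules at ωB97M-V/def2-TZVP//B3LYP-D3(BJ)/def2-SVP in the gas phase.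

The quantity that enters the rate constant of a step is the gap between the transition state and the reactants once thermal motion at a given temperature is counted in. In its harmonic form, the step shows a 32.6 kcal/mol barrier in free energy (harmonic, 1 atm) above the separated molecules at ωB97M-V/def2-TZVP//B3LYP-D3(BJ)/def2-SVP in the gas phase. A different treatment of the low modes gives a 33.4 kcal/mol barrier in free energy (low modes after Grimme, 1 atm) above the separated molecules at ωB97M-V/def2-TZVP//B3LYP-D3(BJ)/def2-SVP in the gas phase. Switching the standard state on the low-mode figure gives a 31.5 kcal/mol barrier in free energy (low modes after Grimme, 1 M) above the separated molecules at ωB97M-V/def2-TZVP//B3LYP-D3(BJ)/def2-SVP in the gas phase. The same switch on the harmonic figure gives a 30.7 kcal/mol barrier in free energy (harmonic, 1 M) above the separated molecules at ωB97M-V/def2-TZVP//B3LYP-D3(BJ)/def2-SVP in the gas phase. Seen from the level of the geometries, going from electronic energy to free energy (harmonic, 1 M) at B3LYP-D3(BJ)/def2-SVP in the gas phase raises the barrier, counted from the separated molecules, by 12.6 kcal/mol.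

All of these belong to one saddle point and one pair of starting molecules. Now keep those structures as they stand and change the method. With the saddle point and the minima on both sides kept as optimised at B3LYP-D3(BJ)/def2-SVP, the barrier in electronic energy above the separated molecules in the gas phase comes to 13.7 kcal/mol at B3LYP-D3(BJ)/def2-SVP, 18.1 kcal/mol at B3LYP-D3(BJ)/def2-TZVP, 14.3 kcal/mol at PBE0-D3(BJ)/def2-TZVP, 21.2 kcal/mol at ωB97X-D/def2-TZVP and 18.1 kcal/mol at ωB97M-V/def2-TZVP. Each method can also be set against the level that produced the geometry. First, in electronic energy in the gas phase, the change from B3LYP-D3(BJ)/def2-SVP to B3LYP-D3(BJ)/def2-TZVP//B3LYP-D3(BJ)/def2-SVP raises the barrier, counted from the separated molecules, by 4.5 kcal/mol. Next, in electronic energy in the gas phase, the change from B3LYP-D3(BJ)/def2-SVP to PBE0-D3(BJ)/def2-TZVP//B3LYP-D3(BJ)/def2-SVP moves the barrier, counted from the separated molecules, by 0.7 kcal/mol, which counts as about the same. Then, in electronic energy in the gas phase, the change from B3LYP-D3(BJ)/def2-SVP to ωB97X-D/def2-TZVP//B3LYP-D3(BJ)/def2-SVP raises the barrier, counted from the separated molecules, by 7.6 kcal/mol.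

The medium comes last. Going from the gas phase to a conductor-like polarizable continuum model of acetonitrile at B3LYP-D3(BJ)/def2-SVP, in electronic energy, moves the barrier, counted from the separated molecules, by 0.9 kcal/mol, which counts as about the same, and going from the gas phase to the SMD (solvation model based on density) continuum model of acetonitrile at B3LYP-D3(BJ)/def2-SVP, in electronic energy, moves the barrier, counted from the separated molecules, by 0.2 kcal/mol, which counts as about the same. Next, going from the gas phase to a conductor-like polarizable continuum model of toluene at B3LYP-D3(BJ)/def2-SVP, in electronic energy, moves the barrier, counted from the separated molecules, by 0.4 kcal/mol, which counts as about the same, and going from the gas phase to the SMD (solvation model based on density) continuum model of toluene at B3LYP-D3(BJ)/def2-SVP, in electronic energy, moves the barrier, counted from the separated molecules, by 0.4 kcal/mol, which counts as about the same.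

The step ends in a reaction energy of -17.7 kcal/mol in electronic energy between the minima at the two ends of the path at B3LYP-D3(BJ)/def2-SVP in the gas phase. It also has a reaction energy of -25.0 kcal/mol in electronic energy between the minima at the two ends of the path at ωB97M-V/def2-TZVP//B3LYP-D3(BJ)/def2-SVP in the gas phase.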